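`Cl[C:8]1=[CH:6][CH:9]=[CH:5]C1.O=C/[CH:4]=[CH:3]/Cl`

The question is what replacing the chlorine on C8 of the five-membered diene by an ethyl group does to the barrier of its cycloaddition with a chlorinated aldehyde, and what each transition state looks like. Both reactions share the partner `O=C/[CH:4]=[CH:3]/Cl`, in which C4 carries the formyl group and C3 the chlorine. In each reaction C8-C4 and C5-C3 form, C6-C9 rises to a double bond, and C8-C6, C9-C5 and C4-C3 each drop to a single bond. The product is bicyclic, its new six-membered ring running through C8, C4, C3, C5, C9 and C6.

One group differs: `Cl[C:8]1=[CH:6][CH:9]=[CH:5]C1` bears a chlorine on C8, and `CC[C:8]1=[CH:6][CH:9]=[CH:5]C1` bears an ethyl group there. C8 gains a bond in the reaction, placing the varied group directly on a reacting atom. C5, at the other end of the diene, carries a hydrogen in both reactions.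

Two questions are open. How high is the barrier in each member? And how far has the bond at C8 come, set beside the bond at C5?

What follows is electronic energy at ωB97M-V/def2-TZVP on geometries from B3LYP-D3(BJ)/def2-SVP in the gas phase wherever nothing else is named, with each barrier counted from the separated molecules. Each member's transition state is the exo one; the endo paths are not compared here. In the calculation, going from the chloro member to the ethyl member lowers the barrier in electronic energy above the separated molecules at ωB97M-V/def2-TZVP//B3LYP-D3(BJ)/def2-SVP in the gas phase by 1.8 kcal/mol, from 15.2 kcal/mol to 13.4 kcal/mol.

The transition states come next. The bond to ask about is C8-C4, which ends on the carbon that carries the varied group. The bond orders are of Wiberg's kind, in the IAO basis, at B3LYP-D3(BJ)/def2-SVP. The optimised structures show that at the transition state of the chloro member, C8-C4 is less advanced than C5-C3. Turning to the second reaction, at the transition state of the ethyl member, C5-C3 is further along than C8-C4. Set side by side, the two members are about the same in the mean share of their change in bond order that the two forming bonds have made, the share of its change in bond order that C8-C4 has made, the share of its change in bond order that C5-C3 has made and the synchronicity, all at the transition state.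

Where on the path do the two saddle points stand? The transition state is early in both members.

Where does each reaction end? The chloro reaction comes to a reaction energy for the chloro member of -31.0 kcal/mol in electronic energy between the separate, relaxed molecules of the two sides at ωB97M-V/def2-TZVP//B3LYP-D3(BJ)/def2-SVP in the gas phase. The ethyl reaction comes to a reaction energy for the ethyl member of -30.0 kcal/mol in electronic energy between the separate, relaxed molecules of the two sides at ωB97M-V/def2-TZVP//B3LYP-D3(BJ)/def2-SVP in the gas phase.

Finally, for the barrier itself, the barrier in electronic energy above the separated molecules at B3LYP-D3(BJ)/def2-SVP in the gas phase for the chloro member, 8.0 kcal/mol, is higher than that for the ethyl member, 6.4 kcal/mol.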